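`O=[C:5]([N:2]=[N+:6]=[N-:3])[C:7]1(c2ccccn2)CCC1`

C7-N2, C7-C5, N2-N6: which of these bonds have to be made, and which broken? Read them off the reaction as drawn: `O=[C:5]([N:2]=[N+:6]=[N-:3])[C:7]1(c2ccccn2)CCC1>>[N:3]#[N:6].O=[C:5]=[N:2][C:7]1(c2ccccn2)CCC1`. The step drawn here, read from left to right, is a Curtius rearrangement.

Take the left side first. You have one molecule there, the acyl azide `[N-:3]=[N+:6]=[N:2][C:5](=O)[C:7]1(c2ccccn2)CCC1`. Its carbonyl carbon, C5, carries the oxygen, the azide chain through N2, and C7. The chain is N2, N6, N3 in that order, drawn with two double bonds, a formal plus charge on N6 and a formal minus charge on N3. C7 is a member of a four-membered carbon ring. It also bears a pyridine ring, joined through the ring carbon next to the ring nitrogen.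

What stands on the right? You find two molecules. One is dinitrogen, `[N:3]#[N:6]`, made of N3 and N6. The other is the isocyanate `O=[C:5]=[N:2][C:7]1(c2ccccn2)CCC1`, with C5 between the oxygen and N2, and with N2 bonded to C7.

Now you can answer the question. C7-N2 forms, while C7-C5 and N2-N6 break: C7 passes from C5 to N2, and N6 leaves with N3. What does that do to the remaining links of N2 and N6? C5-N2 rises to a double bond. N6-N3, drawn double on the left, is drawn triple on the right, and the formal charges of the azide chain are gone from the product side.

One set of geometries, optimised at B3LYP-D3(BJ)/def2-SVP, serves both levels; the energies are electronic, in the gas phase; reaction energies are differences between the separate, relaxed molecules of the two sides. At B3LYP/def2-SVP this step's reaction energy is -49.9 kcal/mol; at B3LYP-D3(BJ)/def2-SVP it is -46.3 kcal/mol: the reaction energy shifts by +3.6 kcal/mol. Within the class, over 224 counted steps, the same change of level shifts the reaction energy by +3.2 kcal/mol in the median, by +2.4 kcal/mol to +3.8 kcal/mol in eight of ten; this step, one of those counted, lies inside that span. On a further step of the class, the reaction energy at B3LYP-D3(BJ)/def2-SVP is estimated as the one at B3LYP/def2-SVP plus 3.2 kcal/mol; the margin is 0.8 kcal/mol, that span's farthest reach from its median; the margin tells how well the one level can stand in for the other in this class, not how accurate either is. On this step: -49.9 kcal/mol plus 3.2 kcal/mol gives -46.7 kcal/mol; the value computed at B3LYP-D3(BJ)/def2-SVP is -46.3 kcal/mol; the difference, 0.4 kcal/mol, is inside the margin. With the geometries unchanged, a better level, ωB97M-V/def2-TZVP, gives this step a reaction energy of -55.5 kcal/mol.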